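`CC(=O)OCC[C@@:6]1([Cl:9])[N:2]=[N:5]1`

Two bonds have to break, C6-N2 and C6-N5, and none has to form, in the step `CC(=O)OCC[C@@:6]1([Cl:9])[N:2]=[N:5]1>>CC(=O)OCC[C:6][Cl:9].[N:2]#[N:5]`. As drawn, from left to right, this step is a loss of dinitrogen from a diazirine to a carbene. The reactant `CC(=O)OCC[C:6]1([Cl:9])[N:2]=[N:5]1` holds a three-membered ring of one carbon and two nitrogens, and the two nitrogens are joined by a double bond. The ring carbon, C6, carries a chlorine, Cl9, and a chain of two methylene groups that leads to the ester group. The two nitrogens leave as `[N:2]#[N:5]`. N2-N5 rises to a triple bond in the same step. C6 ends in `CC(=O)OCC[C:6][Cl:9]`, bonded to Cl9 and to the chain alone.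

Both breaking bonds start from the same carbon. How long is each at the transition state, and how far has each come? The optimised ring has C6-N2 measuring 1.45 Å at the reactant end of the path and C6-N5 measuring 1.45 Å. The saddle point of the calculation has C6-N2 at 2.07 Å and C6-N5 at 1.76 Å at the transition state. The charges are IAO charges and the bond orders are of Wiberg's kind, in the IAO basis, at B3LYP-D3(BJ)/def2-SVP. In these terms, C6-N2 has made 48% of its change in bond order at the transition state, and C6-N5 has made 33% of its change in bond order. On average the two breaking bonds stand at 40% of their change in bond order. Where does this structure lie between reactant and product? In the calculation, this is a central transition state, and along the path the bonds change in one stage.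

What of the two bonds that remain in the products, N2-N5 and C6-Cl9? The same structure has N2-N5 with a bond order of 2.39 at the transition state and C6-Cl9 with a bond order of 1.15. And what happens to the charge on the carbon that parts from both nitrogens? The computed values are 0.15 e on C6 at the reactant end of the path and -0.05 e on C6 at the transition state.

How high is the climb, and where does the step end? The level is ωB97M-V/def2-TZVP//B3LYP-D3(BJ)/def2-SVP in the gas phase and the energies are given in electronic energy, unless something else is named; a barrier is counted from the reactant at its lowest located minimum. The calculation gives a 35.8 kcal/mol barrier in electronic energy above the reactant at its lowest located minimum at ωB97M-V/def2-TZVP//B3LYP-D3(BJ)/def2-SVP in the gas phase. The step ends with a reaction energy of 9.8 kcal/mol in electronic energy between the separate, relaxed molecules of the two sides at ωB97M-V/def2-TZVP//B3LYP-D3(BJ)/def2-SVP in the gas phase.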